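`n1oc2c(ccc(c2)F)c1C1CCN(CC1)CC1C[CH2:2][N:7]([CH2:5]C1)[C:4](=[O:6])[N:3]([CH3:1])C`

Every bond survives this step, and the ring, its long side chain and both methyl groups on N3 stay attached where they were. Here is our molecule: `n1oc2c(ccc(c2)F)c1C1CCN(CC1)CC1C[CH2:2][N:7]([CH2:5]C1)[C:4](=[O:6])[N:3]([CH3:1])C` We read the moving part straight off it: C4-N7, joining the carbonyl carbon to the ring nitrogen. The motion is a turn around the carbon-nitrogen bond in a urea. The drawing makes C5 and C2 equivalent: the two ends differ only in how the rest is folded. Energies and coordinates were produced by a neural network potential, OrbMol v2. C5 and C2 trade places: C5 is on the side of O6 in the starting form, C2 in the final form.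

A forecaster was given a note on the starting form, the drawing and the kind of step, and no number. The forecaster reasoned that C4 shared its carbonyl with two nitrogen donors, so N7 had only part of the resonance to lose. The ring carbon facing away from O6 already crowded the methyl groups on N3, which left both nitrogens twisted out of the urea plane before the motion began. At the saddle, the forecaster pictured the lone pair on N7 lying roughly perpendicular to the carbonyl pi system, with N7 pyramidalising and C2 and C5 moving away from the plane. N3 was then thought to flatten and take over the donation to C4, recovering much of the lost resonance and leaving a modest barrier, well below that of a simple amide. The fluorinated benzisoxazole and its piperidine were treated as spectators, and the two ends were taken as about equal in energy. The axis was pictured stretching toward a single bond between a pyramidal nitrogen and a carbonyl carbon.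

Now we let the calculation speak. In the starting form C4-N7 is 1.39 Å, at the top of the barrier 1.43 Å, in the final form 1.39 Å. The guess for the axis at the transition state, 1.45 Å, was 0.02 Å too long. C4-O6 keeps the value 1.22 Å from start to end. In the starting form the angle sum at N7 is 346°, at the top of the barrier about 335°, in the final form 346°. N3-C4 turns as well on the way. In the starting form the twist about N3-C4 (zero when flat) is about 40°, at the top of the barrier about 0°, in the final form about 40°. C4-N3 moves from 1.38 Å through 1.36 Å at the top of the barrier to 1.38 Å. The torsion O6-C4-N7-C2 is about 135° in the starting form, 65° at the top of the barrier and about 5° in the final form. At the top of the barrier the dihedral angle O6-C4-N7-C5 comes to -63°; it is about -5° in the starting form and about -130° in the final form. At the top of the barrier both groups on N7 lean toward O6, one on each face of the carbonyl plane. OrbMol v2 approximates ωB97M-V/def2-TZVPD.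

We write the last column on the board. Energies are gas-phase electronic energy, measured from the first minimum. The profile gives a barrier of 6.1 kcal/mol. A single starting conformer stands behind the barrier. For the barrier the forecast was 8.0 kcal/mol, 1.9 kcal/mol too high. Only one of the two ways over the top was followed. The end minus the start comes to -0.7 kcal/mol, and the two count as level.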